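Bonds to make and break in `C[B:5](C)[CH2:6][C:3](c1cccc(Cl)c1)=[O:8]>>C[B:5](C)[O:8][C:3](c1cccc(Cl)c1)=[CH2:6]`: B5-O8 is the new one, B5-C6 the one lost. The step drawn here, read from left to right, is a 1,3-shift of boron from carbon to oxygen in an alpha-boryl ketone.

Note to self, start with the reactant. B5 is three-coordinate as drawn: it bears two methyl groups and the methylene carbon C6. No atom carries a formal charge, on either side of the arrow. C6 has two hydrogens and links B5 to the carbonyl carbon C3. C3 has three neighbours: C6, the carbonyl oxygen O8, and a benzene ring with a chlorine meta to the point of attachment. O8 is bonded to C3 alone, by a double bond, and it stands at the end of the chain B5, C6, C3, O8. So the boron and the oxygen belong to one molecule, with C6 and C3 between them. There is no partner here: one molecule goes to an isomer of itself, same atoms on both sides.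

Bystanders: both methyl groups stay on B5, the chlorophenyl group stays on C3, and the two hydrogens stay on C6. The ring and its chlorine are untouched.

In the product, B5-O8 is the new bond, C6-C3 rises to a double bond and C3-O8 drops to a single bond. B5 now bears its two methyl groups and O8, which bridges B5 and C3. C6 has become a methylene end, and C3 bears O8, the chlorophenyl group and the double bond to C6.

Both barriers are electronic energies in the gas phase, counted from the reactant at its lowest located minimum, on geometries from B3LYP-D3(BJ)/def2-SVP. This step's barrier reads 8.3 kcal/mol at M06-2X/def2-TZVP and 8.9 kcal/mol at ωB97M-V/def2-TZVP, a move by +0.6 kcal/mol. Over 59 steps of the class, computed alike, that change has a median of +0.5 kcal/mol; its middle eight tenths run from +0.1 kcal/mol to +1.0 kcal/mol: this step lies inside that span. Between M06-2X/def2-TZVP and ωB97M-V/def2-TZVP the class's median move is small, +0.5 kcal/mol: on a next step of this class computed alike it is the allowance that counts: 0.5 kcal/mol around the barrier at M06-2X/def2-TZVP with the median added, as in eight of ten or more of these steps. For this step too the sum came within the allowance: 8.8 kcal/mol, 0.1 kcal/mol from its barrier at ωB97M-V/def2-TZVP; without the median added the miss is 0.6 kcal/mol; this step is itself among the 59 steps counted.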